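As drawn, `[CH2:7]=[CH:6][CH2:9][O:3][c:8]1[cH:11][cH:1][cH:2]cc1C(F)F` carries an allyloxy group on ring carbon C8, with a difluoromethyl group on one neighbouring ring carbon and a plain hydrogen on the other, C11. The product `[CH2:9]=[CH:6][CH2:7][C@H:11]1[CH:1]=[CH:2]C=C(C(F)F)[C:8]1=[O:3]` keeps the difluoromethyl group where it was and bears the allyl chain on C11. In this step C11-C7 forms and O3-C9 breaks. The atoms O3, C8, C11, C7, C6 and C9 make up the ring at the transition state, whose shape is a boat.

The forecaster reasoned that the barrier would be governed by two costs. It expected the loss of ring delocalisation to make the shift slower than that of a simple allyl vinyl ether. It also expected the boat arrangement to be less favourable than a chair, since the flat ring side could not relieve the repulsion between the two fragments. The difluoromethyl group was thought to neither help nor hinder the shift. For the reaction energy the forecaster argued that a carbonyl double bond and a new carbon-carbon bond would not repay the lost delocalisation and ether bond, so that the dienone should lie above the ether.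

A convention comes before any energy: what follows is electronic energy at ωB97M-V/def2-TZVP on geometries from B3LYP-D3(BJ)/def2-SVP in the gas phase wherever nothing else is named, with each barrier counted from the reactant at its lowest located minimum. The saddle point then stands at a barrier of 42.9 kcal/mol in electronic energy above the reactant at its lowest located minimum at ωB97M-V/def2-TZVP//B3LYP-D3(BJ)/def2-SVP in the gas phase. On the height of that climb, the blind forecast of 37.0 kcal/mol for the barrier in electronic energy above the reactant at its lowest located minimum at ωB97M-V/def2-TZVP//B3LYP-D3(BJ)/def2-SVP in the gas phase lies 5.9 kcal/mol under the calculated value. The blind forecast of 7.0 kcal/mol for the reaction energy in electronic energy between the separate, relaxed molecules of the two sides at ωB97M-V/def2-TZVP//B3LYP-D3(BJ)/def2-SVP in the gas phase lies 2.3 kcal/mol under the calculated value.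

The kind of energy is varied next. Zero-point energy leads to a barrier of 41.0 kcal/mol in electronic energy with zero-point energy above the reactant at its lowest located minimum at ωB97M-V/def2-TZVP//B3LYP-D3(BJ)/def2-SVP in the gas phase, and thermal terms to a barrier of 40.8 kcal/mol in enthalpy above the reactant at its lowest located minimum at ωB97M-V/def2-TZVP//B3LYP-D3(BJ)/def2-SVP in the gas phase. With harmonic entropy the calculation arrives at a barrier of 41.7 kcal/mol in free energy (harmonic, 1 atm) above the reactant at its lowest located minimum at ωB97M-V/def2-TZVP//B3LYP-D3(BJ)/def2-SVP in the gas phase. In the treatment of low modes after Grimme, the entropy of each vibration lies between that of a harmonic oscillator and that of a free rotor, closer to the rotor the softer the vibration, while zero-point energy and enthalpy stay harmonic. That treatment yields a barrier of 41.3 kcal/mol in free energy (low modes after Grimme, 1 atm) above the reactant at its lowest located minimum at ωB97M-V/def2-TZVP//B3LYP-D3(BJ)/def2-SVP in the gas phase, and the other standard state yields a barrier of 41.3 kcal/mol in free energy (low modes after Grimme, 1 M) above the reactant at its lowest located minimum at ωB97M-V/def2-TZVP//B3LYP-D3(BJ)/def2-SVP in the gas phase.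

As to the level of theory, with the saddle point and the minima on both sides kept as optimised at B3LYP-D3(BJ)/def2-SVP, the barrier in electronic energy above the reactant at its lowest located minimum in the gas phase comes to 36.0 kcal/mol at B3LYP-D3(BJ)/def2-SVP, 33.6 kcal/mol at B3LYP-D3(BJ)/def2-TZVP, 45.1 kcal/mol at M06-2X/6-31G(d), 42.4 kcal/mol at ωB97X-D/def2-TZVP and 42.9 kcal/mol at ωB97M-V/def2-TZVP. Continuum solvent comes last: going from the gas phase to the SMD (solvation model based on density) continuum model of toluene at B3LYP-D3(BJ)/def2-SVP, in electronic energy, moves the barrier, counted from the reactant at its lowest located minimum, by 0.6 kcal/mol, which counts as about the same, and going from the gas phase to a conductor-like polarizable continuum model of acetonitrile at B3LYP-D3(BJ)/def2-SVP, in electronic energy, lowers the barrier, counted from the reactant at its lowest located minimum, by 1.5 kcal/mol.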